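Which bonds have to be made and broken in `[CH:4]#[N+:5][CH2-:8].COC[C:7]#[N:1]>>COC[C:7]1=[N:1][CH2:8][N:5]=[CH:4]1`?

The step drawn here, read from left to right, is a 1,3-dipolar cycloaddition of a nitrile ylide to a cyano group. Two bonds form, C4-C7 and C8-N1, and none breaks. The nitrile ylide `[CH:4]#[N+:5][CH2-:8]` has C4, a terminal carbon bearing one hydrogen, triple-bonded to N5, which carries the positive formal charge; a single bond joins N5 to C8, a methylene end with the negative formal charge. The other reactant, `COC[C:7]#[N:1]`, holds the cyano group, with C7 triple-bonded to N1, and a methoxymethyl group stands on C7. The product `COC[C:7]1=[N:1][CH2:8][N:5]=[CH:4]1` is a five-membered ring of C4, C7, N1, C8 and N5; C7-N1 is drawn there as a double bond, and the carbon-nitrogen link between C4 and N5 is drawn double too.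

Each barrier stands above the separated molecules; the structures are the gas-phase ones throughout, and a solvent model is laid on them in single-point calculations; barriers are told in electronic energy, at B3LYP-D3(BJ)/def2-SVP. For this step the calculation gives a barrier of 3.3 kcal/mol in the gas phase and of 5.8 kcal/mol in a conductor-like polarizable continuum model of acetonitrile; the shift with the change of medium is +2.5 kcal/mol. Among the steps counted for the class, 34 in all, this change of medium moves the barrier by +2.0 kcal/mol in the median; +0.4 kcal/mol to +3.8 kcal/mol covers eight of ten steps; this step, itself counted, lies within that span. For a further step that belongs to this class, the barrier in the conductor-like model of acetonitrile is estimated as the one in the gas phase plus 2.0 kcal/mol; that estimate has a margin of 1.8 kcal/mol (so far does the span reach from its median); the margin is as wide as the shift scatters in the class and says nothing of a model's accuracy; at 1.8 kcal/mol the margin is over half of the median's 2.0 kcal/mol: the rule says which way the barrier shifts rather than how far. Taking this step as the case, 3.3 kcal/mol plus 2.0 kcal/mol is 5.3 kcal/mol; the calculation in the conductor-like model of acetonitrile gives 5.8 kcal/mol; the gap, 0.5 kcal/mol, lies inside the margin; had nothing been added, 2.5 kcal/mol would lie between the two.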